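`COC(=O)[c:5]1[cH:8][cH:1]o[cH:7]1.FC[CH:9]=[O:2]`

The ester group sits on C5, which is bonded to C7 and C8 in the furan ring, and C1 and C7 are the two ring carbons next to the furan oxygen. In the other partner, C9 is the aldehyde carbon and carries the fluoromethyl group, while O2 is its carbonyl oxygen. The reaction as drawn is `COC(=O)[c:5]1[cH:8][cH:1]o[cH:7]1.FC[CH:9]=[O:2]>>COC(=O)[C:5]1=[CH:8][C@@H:1]2O[C@H:7]1[O:2][C@H:9]2CF`. As drawn, from left to right, this step is a hetero-Diels-Alder reaction of a diene with a heterodienophile. Two bonds form, C1-C9 and C7-O2. C9-O2 drops to a single bond, and C8-C5 rises to a double bond. At the transition state the reacting atoms form a ring of six atoms, and the shape is exo.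

From the structures one would expect the furan ring to pay for giving up its ring stabilization, and that cost should raise the barrier. The forecaster reasoned that the ester group on C5 would lower the nucleophilicity of the diene toward a carbonyl partner. The fluoromethyl group should help somewhat by making C9 more electrophilic. The carbonyl double bond was expected to be a strong one to give up. For the product, the forecaster reasoned that the two new sigma bonds and the conjugation of the ester would be largely offset by the lost ring stabilization and the cost of the bridged skeleton. It expected the product to lie downhill of the separated molecules.

For the energies, unless something else is named, barriers are counted from the separated molecules and given in electronic energy, in the gas phase, at ωB97M-V/def2-TZVP//B3LYP-D3(BJ)/def2-SVP. The climb to the saddle point comes out as a barrier that comes to 21.6 kcal/mol in electronic energy above the separated molecules at ωB97M-V/def2-TZVP//B3LYP-D3(BJ)/def2-SVP in the gas phase. The blind forecast of 30.0 kcal/mol for the barrier in electronic energy above the separated molecules at ωB97M-V/def2-TZVP//B3LYP-D3(BJ)/def2-SVP in the gas phase lies 8.4 kcal/mol over the calculated value.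

The complex of the two partners is a second starting point, and from it the same saddle point has a barrier that comes to 26.0 kcal/mol in electronic energy above the complex of the two partners at ωB97M-V/def2-TZVP//B3LYP-D3(BJ)/def2-SVP in the gas phase. The geometries' own level also gives the distance between the two zeros. Counted from the complex of the two partners the barrier in electronic energy at B3LYP-D3(BJ)/def2-SVP in the gas phase is 6.5 kcal/mol higher than counted from the separated molecules. Keep basis-set superposition in mind: with a double-zeta basis, partners that sit close use each other's basis functions, so the complex and the saddle point both come out a few kcal/mol too low relative to the separated molecules.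

Now the level of theory. Level after level on the same structures (the saddle point and the minima on both sides, from B3LYP-D3(BJ)/def2-SVP), the barrier in electronic energy above the separated molecules in the gas phase reads 19.5 kcal/mol at B3LYP-D3(BJ)/def2-SVP, 21.2 kcal/mol at M06-2X/6-311+G(d,p), 24.6 kcal/mol at ωB97X-D/def2-TZVP and 21.6 kcal/mol at ωB97M-V/def2-TZVP. Set against B3LYP-D3(BJ)/def2-SVP, M06-2X/6-311+G(d,p)//B3LYP-D3(BJ)/def2-SVP raises the barrier, counted from the separated molecules, by 1.7 kcal/mol; both barriers are in electronic energy in the gas phase. Set against B3LYP-D3(BJ)/def2-SVP, ωB97X-D/def2-TZVP//B3LYP-D3(BJ)/def2-SVP raises the barrier, counted from the separated molecules, by 5.1 kcal/mol; both barriers are in electronic energy in the gas phase.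

Solvent models come last. Going from the gas phase to a conductor-like polarizable continuum model of acetonitrile at B3LYP-D3(BJ)/def2-SVP, in electronic energy, raises the barrier, counted from the separated molecules, by 1.2 kcal/mol. Going from the gas phase to the SMD (solvation model based on density) continuum model of acetonitrile at B3LYP-D3(BJ)/def2-SVP, in electronic energy, moves the barrier, counted from the separated molecules, by 0.6 kcal/mol: the two values count as about the same. A second solvent comes next, in the same two models. Going from the gas phase to a conductor-like polarizable continuum model of toluene at B3LYP-D3(BJ)/def2-SVP, in electronic energy, moves the barrier, counted from the separated molecules, by 0.6 kcal/mol: the two values count as about the same. Going from the gas phase to the SMD (solvation model based on density) continuum model of toluene at B3LYP-D3(BJ)/def2-SVP, in electronic energy, moves the barrier, counted from the separated molecules, by 0.3 kcal/mol: the two values count as about the same.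

The step comes with a reaction energy of -1.1 kcal/mol in electronic energy between the separate, relaxed molecules of the two sides at ωB97M-V/def2-TZVP//B3LYP-D3(BJ)/def2-SVP in the gas phase. The blind forecast of -8.0 kcal/mol for the reaction energy in electronic energy between the separate, relaxed molecules of the two sides at ωB97M-V/def2-TZVP//B3LYP-D3(BJ)/def2-SVP in the gas phase lies 6.9 kcal/mol under the calculated value. Its path has a reaction energy of 3.2 kcal/mol in electronic energy between the minima at the two ends of the path at ωB97M-V/def2-TZVP//B3LYP-D3(BJ)/def2-SVP in the gas phase. Beside it stands a reaction energy of 8.8 kcal/mol in electronic energy between the minima at the two ends of the path at B3LYP-D3(BJ)/def2-SVP in the gas phase.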